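In `COC(=O)C[C:3]([C-:7](C(F)(F)F)[N+:9](C)=[CH2:1])=[O:8]>>COC(=O)C[C:3]1=[C:7](C(F)(F)F)[N:9](C)[CH2:1][O:8]1` a trifluoromethyl group sits on C7, a methyl group sits on N9, and a methylene carrying the ester group sits on C3. The step drawn here, read from left to right, is a ring closure of an acyl azomethine ylide to a 4-oxazoline.

On the left side the molecule is an open chain running C3, C7, N9, C1. O8 is the carbonyl oxygen on C3, joined to that carbon by a double bond and to nothing else. C7 carries a formal negative charge, and its neighbour N9 carries a formal positive charge. C1 is a methylene end, double-bonded to N9 and bearing two hydrogens. The two charges cancel, and the molecule as a whole is neutral.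

On the right side there is one neutral molecule with no formal charges anywhere. Its ring has five atoms: C3, C7, N9, C1 and O8. The new bond is C1-O8, which joins the methylene end to the carbonyl oxygen. It is the one bond drawn as forming, and no atom leaves the molecule. The other changes in the drawing are changes of bond type. C3-O8 drops to a single bond, and N9-C1 drops to a single bond. C7-C3 rises to a double bond, the one double bond in the ring. O8 has two single bonds in the product, one to C3 and one to C1. N9 has three single bonds, to C1, to C7 and to its methyl group.

The geometries come from B3LYP-D3(BJ)/def2-SVP and stay the same at both levels; the comparison is of electronic energies in the gas phase; reaction energies are differences between the reactant and the product, each at its lowest located minimum. For this step the calculation gives a reaction energy of -11.4 kcal/mol at B3LYP/def2-SVP and of -9.7 kcal/mol at B3LYP-D3(BJ)/def2-SVP; the shift is +1.7 kcal/mol. In this class, with 55 steps counted, the median shift is +1.0 kcal/mol and eight of ten fall between +0.4 kcal/mol and +1.7 kcal/mol; this step, one of those counted, lies at the upper end of that span. On a further step of the class, add 1.0 kcal/mol to the value at B3LYP/def2-SVP, and the result estimates that step's reaction energy at B3LYP-D3(BJ)/def2-SVP, give or take 0.7 kcal/mol (how far that span reaches from its median); what the margin covers is the shift's spread among the counted steps, not the error of either level; in this class the margin exceeds half of the median shift (0.7 kcal/mol against 1.0 kcal/mol): eight of ten counted steps shift the same way, by anything from +0.4 kcal/mol to +1.7 kcal/mol, so the rule gives the direction rather than the size. On this step: -11.4 kcal/mol plus 1.0 kcal/mol gives -10.4 kcal/mol; the calculation at B3LYP-D3(BJ)/def2-SVP has -9.7 kcal/mol; the difference, 0.7 kcal/mol, is inside the margin; the rule aside, 1.7 kcal/mol separates the value at B3LYP/def2-SVP from the value at B3LYP-D3(BJ)/def2-SVP.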